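`[NH2:5][c:7]1c(c(c[c:6]([n:4]1-[c:3]1[s:1]c2CCCCc2[c:10]1[C:8](=O)[O:9]CC)=[O:2])C)C#N`

Groups first, around the bond N4-C3, which joins the ring nitrogen of a pyridone to a carbon of a thiophene: `[NH2:5][c:7]1c(c(c[c:6]([n:4]1-[c:3]1[s:1]c2CCCCc2[c:10]1[C:8](=O)[O:9]CC)=[O:2])C)C#N`. Of the four atoms beside the axis, C7 bears an amino group, C6 bears a carbonyl oxygen, C10 bears an acyl carbon and S1 is bare. The hydrogen H5 sits on that amino group, and the acyl carbon C8 belongs to an ethyl ester, with O9 as its chain oxygen. The nitrile and the methyl on the pyridone and the saturated ring fused to the thiophene all lie on the far side of their rings, away from the axis. No bond forms or breaks: this is a biaryl-type turn through the plane. The drawing leaves a few things open for me. Which atoms meet when the rings pass each other? How tight do those contacts get? Does the ester stay put? How tall is the barrier, and do the start and the end sit at the same energy? Both geometries and energies were computed with the neural network potential OrbMol v2. Now the shape, read in this order: ring planes, torsion, contacts, then the axis itself. The angle between the two ring planes moves from about 85° through 4° in the transition structure to about 85°. In the flat form C7 lines up with S1, and C6 with C10. At the transition state the torsion C7-N4-C3-C10 comes to -177°. For the labels in the next lines, O2 is the carbonyl oxygen on C6. On the edge where C7 faces S1, the closest contact at the transition state is H5···S1 at 2.40 Å. On the edge where C6 faces C10, the closest contact at the saddle point is O2···C8 at 2.36 Å. In the first minimum N4-C3 is 1.42 Å, at the transition state 1.44 Å, in the second minimum 1.42 Å. The angle N4-C3-C10 goes from 128° through 129° in the transition state to 127°. A geometric note for the margin. The group joined through C8-C10 turns as well. On to the energies. Barriers start from the first minimum, as gas-phase electronic energy. The path from there passes a saddle point 21.9 kcal/mol above the start. The barrier comes from one initial conformer. The end lies at 0.7 kcal/mol against the start, which counts as level. The potential approximates ωB97M-V with def2-TZVPD. One last line for these notes. Only this passage was computed, not the one that brings C7 past C10.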